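The frontier orbital energies open this step, and they belong to two molecules: partner A is `C[N-:3][N+:1]#[C:5]c1ccccc1F`, which bears N1, N3 and C5, and partner B is `CS(=O)(=O)[C:8]#[N:4]`, which bears N4 and C8. The calculation places the HOMO of partner A at -5.4 eV at B3LYP-D3(BJ)/def2-SVP and the LUMO of partner A at -1.3 eV at B3LYP-D3(BJ)/def2-SVP. Partner B has the HOMO of partner B at -9.2 eV at B3LYP-D3(BJ)/def2-SVP and the LUMO of partner B at -1.3 eV at B3LYP-D3(BJ)/def2-SVP.

Which pairing of filled and empty orbitals lies closer? The gap from the HOMO of partner B to the LUMO of partner A at B3LYP-D3(BJ)/def2-SVP, 7.9 eV, is larger than the gap from the HOMO of partner A to the LUMO of partner B at B3LYP-D3(BJ)/def2-SVP, 4.1 eV.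

What do these two molecules make when they meet? The drawn reaction is `C[N-:3][N+:1]#[C:5]c1ccccc1F.CS(=O)(=O)[C:8]#[N:4]>>CS(=O)(=O)[c:8]1[n:3](C)[n:1][c:5](-c2ccccc2F)[n:4]1`. The step drawn here, read from left to right, is a 1,3-dipolar cycloaddition of a nitrile imine to a cyano group.

Which bonds have to form? The product holds a five-membered ring. C5-N4 and N3-C8 are the two new bonds, and N1 stays between N3 and C5 in the ring.

Which groups stand on the reacting atoms? C5 bears the fluorophenyl ring, N3 the methyl group and C8 the methylsulfonyl group. N4 carries no substituent.

How long are the new bonds at the saddle point? The optimised structure has lengths of 2.50 Å for C5-N4 and 2.11 Å for N3-C8 at the transition state.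

How far has each bond come in electronic terms? Bond orders are Wiberg bond orders in the IAO basis and charges are IAO charges, at B3LYP-D3(BJ)/def2-SVP. On this scale, C5-N4 stands at 10% of its change in bond order at the transition state, and N3-C8 stands at 18% of its change in bond order. The two forming bonds have made 14% of their change in bond order on average.

What has become of the multiple bonds that the two partners bring along? Here the optimised structure has a bond order of 2.16 for C5-N1 and a bond order of 2.63 for N4-C8.

Has charge passed between the two molecules by this point, and in which direction? Partner A has given up 0.23 e of charge at the transition state, and partner B has taken up 0.23 e of charge at the transition state.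

Where on the way from reactants to product does this structure lie? The transition state is early.

How high is the climb to it? Unless the sentence names something else, read every energy as electronic energy at ωB97M-V/def2-TZVP on geometries from B3LYP-D3(BJ)/def2-SVP in the gas phase and every barrier as measured from the complex of the two partners. The computed climb comes to a barrier of 3.3 kcal/mol above the complex of the two partners, in electronic energy at ωB97M-V/def2-TZVP//B3LYP-D3(BJ)/def2-SVP in the gas phase.

And where does the step end, once the ring has closed? In the calculation, the step ends with a reaction energy of -91.0 kcal/mol between the minima at the two ends of the path, in electronic energy at ωB97M-V/def2-TZVP//B3LYP-D3(BJ)/def2-SVP in the gas phase.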